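Exam question: follow the step `C[C:7](=[CH2:1])[C:9](C1OCCO1)=[N+:4]=[N-:6]>>C[C:7]1=[C:9](C2OCCO2)[N:4]=[N:6][CH2:1]1` along its path from the reactant end to the product end, and say where its transition state lies and how high it stands.

The answer starts from the groups around the reacting atoms. In the reactant `[CH2:1]=[C:7](C)[C:9](=[N+:4]=[N-:6])C1OCCO1`, C7 carries a methyl group, is doubly bonded to the methylene end C1 and is joined by a single bond to C9. C9 carries the dioxolanyl group, whose attached carbon bears two ring oxygen atoms, and it also carries the diazo unit. In that unit N4 is the nitrogen bound to C9, with the formal positive charge, and N6 is the terminal nitrogen, with the formal negative charge. C1 and N6 therefore stand at the two ends of a chain of five atoms, C1, C7, C9, N4 and N6, and neither end carries a substituent other than hydrogen on C1.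

The step drawn here, read from left to right, is a 1,5-electrocyclisation of a vinyldiazo compound to a 3H-pyrazole.

The new bond is C1-N6, which closes the ring. C7-C9 rises to a double bond, and C1-C7 and N4-C9 each drop to a single bond. The methyl group and the dioxolanyl group stay where they were, on C7 and C9, and the formal charges of the diazo unit are gone. The product `CC1=C(C2OCCO2)N=NC1` holds a new five-membered ring with two nitrogen atoms in it.

The drawings leave open how the energy runs along the path. By bond order is meant the Wiberg bond order in the IAO basis, by charge the IAO charge. Unless something else is named, an energy here is an electronic energy at B3LYP-D3(BJ)/def2-SVP in the gas phase and a barrier is counted from the minimum at the reactant end of the path. The path has a single stage.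

The atoms to watch are C1 and N6, the two ends of the chain: once 26% of the stretch of the path in which the bonds change lies behind, the electronic energy at B3LYP-D3(BJ)/def2-SVP in the gas phase has come to 21.5 kcal/mol above the minimum at the reactant end of the path; C1-N6 measures 2.35 Å (bond order 0.26).

Where does the transition state lie? 43% of the stretch of the path in which the bonds change lies before the transition state.

How far has the bond change come at that transition state? Judged by how far the bond change has come at the transition state, 40% (under 40% early, over 60% late), the transition state is central; the per cent of the stretch says where it lies on the way, which is another measure.

How high does the path reach? The calculation gives a 24.3 kcal/mol barrier at B3LYP-D3(BJ)/def2-SVP in the gas phase, in electronic energy, above the minimum at the reactant end of the path. Beside it stands a 25.2 kcal/mol barrier at ωB97M-V/def2-TZVP//B3LYP-D3(BJ)/def2-SVP in the gas phase, in electronic energy, above the minimum at the reactant end of the path.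

At what point of the stretch is the new bond half changed? C1-N6 is half changed at 49% of the stretch of the path in which the bonds change.

Then the bond to read is C1-N6 once more: once 97% of the stretch of the path in which the bonds change lies behind, the electronic energy at B3LYP-D3(BJ)/def2-SVP in the gas phase has come to 2.1 kcal/mol below the minimum at the reactant end of the path; C1-N6 measures 1.60 Å (bond order 0.96). The path goes on beyond the point at 97% of that stretch: the energy there is still 6.0 kcal/mol above the minimum at the product end of the path. The step as drawn has a reaction energy of -8.1 kcal/mol at B3LYP-D3(BJ)/def2-SVP in the gas phase, in electronic energy, between the minima at the two ends of the path.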